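Start with what is drawn. In `CC(=O)[C:2]#[N+:7][O-:4]` the carbon C2 carries an acetyl group on one side and is triply bonded to N7 on the other; N7 bears the formal positive charge and its neighbour O4 the negative one. The partner `CC[C:6]#[CH:9]` is an alkyne with an ethyl group on C6 and only a hydrogen on C9. In the product `CC[c:6]1[c:2](C(C)=O)[n:7][o:4][cH:9]1` the ethyl-bearing C6 is joined to the acetyl-bearing C2, and O4 is joined to C9, so the two substituents end up on neighbouring ring carbons.

Two bonds form: C2-C6 is a new bond between the two substituted carbons, and O4-C9 is a new bond between the oxygen end and the unsubstituted alkyne end. As drawn, the triple bonds between C2 and N7 and between C6 and C9 give up part of their multiplicity to pay for this. At the saddle point the reacting atoms C2, N7, O4, C9 and C6 form a ring of five atoms. That saddle point, and the minima on both sides of it, were optimised at B3LYP-D3(BJ)/def2-SVP; any other level here is an energy evaluated on those structures.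

For someone planning to quote this number, the open questions are plain. How high is the barrier at the level that found the geometries? What do the two other levels make of the same step? By how much does each one differ from the starting figure?

A word on conventions before any energy appears: what follows is electronic energy at B3LYP-D3(BJ)/def2-SVP in the gas phase wherever nothing else is named, with each barrier counted from the separated molecules.

As for the height of the climb, with the saddle point and the minima on both sides kept as optimised at B3LYP-D3(BJ)/def2-SVP, the barrier in electronic energy above the separated molecules in the gas phase comes to 8.6 kcal/mol at B3LYP-D3(BJ)/def2-SVP, 13.4 kcal/mol at ωB97M-V/def2-TZVP and 12.9 kcal/mol at ωB97X-D/def2-SVP.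

The energy released on ring closure has its own figures. The geometry's own level yields a reaction energy of -83.9 kcal/mol in electronic energy between the separate, relaxed molecules of the two sides at B3LYP-D3(BJ)/def2-SVP in the gas phase. Next stands a reaction energy of -86.8 kcal/mol in electronic energy between the separate, relaxed molecules of the two sides at ωB97M-V/def2-TZVP//B3LYP-D3(BJ)/def2-SVP in the gas phase. The remaining level returns a reaction energy of -90.1 kcal/mol in electronic energy between the separate, relaxed molecules of the two sides at ωB97X-D/def2-SVP//B3LYP-D3(BJ)/def2-SVP in the gas phase.

Now the differences in the barrier, level by level. In electronic energy in the gas phase, the change from B3LYP-D3(BJ)/def2-SVP to ωB97M-V/def2-TZVP//B3LYP-D3(BJ)/def2-SVP raises the barrier, counted from the separated molecules, by 4.8 kcal/mol. In electronic energy in the gas phase, the change from B3LYP-D3(BJ)/def2-SVP to ωB97X-D/def2-SVP//B3LYP-D3(BJ)/def2-SVP raises the barrier, counted from the separated molecules, by 4.3 kcal/mol.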